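The vinyl member is `C=C/[CH:8]=[N+:1](/C)[O-:4].N#C[C:7]#[C:5]C#N>>C=C[C@@H:8]1[N:1](C)[O:4][C:5](C#N)=[C:7]1C#N` and the cyano member is `C/[N+:1]([O-:4])=[CH:8]/C#N.N#C[C:7]#[C:5]C#N>>C[N:1]1[O:4][C:5](C#N)=[C:7](C#N)[C@H:8]1C#N`. Read from left to right, both reactions drawn here are of one class: each is a 1,3-dipolar cycloaddition of a nitrone to an alkyne.

One group is swapped between the two drawings: C8 of the nitrone carries a vinyl group in the vinyl member and a cyano group in the cyano member. That group sits directly on C8, an atom that gains a bond in the reaction. The rest of the drawing is common to both. Each nitrone has C8 double-bonded to N1 and bearing one hydrogen; N1 carries a methyl group and the formal plus charge, and O4, bonded to N1, carries the formal minus charge. The partner in both reactions is an alkyne, with C7 and C5 joined by a triple bond and a cyano group on each of those two carbons. Two bonds form: C8-C7 and O4-C5. C8-N1 drops to a single bond, and C7-C5 is drawn as a triple bond in the alkyne and a double bond in the product. Each product is a neutral five-membered ring of N1, O4, C5, C7 and C8. It keeps the methyl group on N1 and a cyano group on each of C5 and C7. C8 is now a stereocentre, holding its hydrogen and the group that differs between the members.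

The zero of both barriers is the separated molecules; a gap is called only where it is larger than 1.0 kcal/mol; the kind of energy and the medium stay the same throughout: electronic energy, in the gas phase; each structure is the one optimised at B3LYP-D3(BJ)/def2-SVP, whatever the level of its energy.

The barriers at B3LYP-D3(BJ)/def2-SVP are 3.0 kcal/mol for the vinyl member and 8.7 kcal/mol for the cyano member; the vinyl member's is the lower by 5.7 kcal/mol.

The vinyl member comes to a barrier of 6.7 kcal/mol at B3LYP-D3(BJ)/def2-TZVP, the cyano member to one of 12.1 kcal/mol: the two lie 5.4 kcal/mol apart, and the vinyl member has the lower barrier.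

From B3LYP-D3(BJ)/def2-SVP to B3LYP-D3(BJ)/def2-TZVP the vinyl member's barrier moves by +3.7 kcal/mol and the cyano member's by +3.4 kcal/mol; the gap between the two, counted as the cyano member's barrier less the vinyl member's, changes from +5.7 kcal/mol to +5.4 kcal/mol, by 0.3 kcal/mol.

For the 266 pairs counted in this class, which 274 reactions make up, a gap moves by 0.4 kcal/mol in the median where a barrier moves by 4.9 kcal/mol (sizes alone), and by 0.8 kcal/mol or less in eight pairs of ten; among the 183 pairs with a called gap at B3LYP-D3(BJ)/def2-SVP the order is the same at B3LYP-D3(BJ)/def2-TZVP for 165, the other way round for none and too close to call for 18; this pair is one of those counted.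

If a further pair of this class is in question, take the gap at B3LYP-D3(BJ)/def2-SVP as the estimate of the gap at B3LYP-D3(BJ)/def2-TZVP, usually to within 0.8 kcal/mol; against a gap's 0.4 kcal/mol, a barrier's own median move is 4.9 kcal/mol: twice as much or more; how true either level is lies outside these numbers.

With 0.3 kcal/mol, the move of this pair's gap lies within the 0.8 kcal/mol that eight of ten keep; the vinyl member has the lower barrier at B3LYP-D3(BJ)/def2-SVP and at B3LYP-D3(BJ)/def2-TZVP alike: the order holds.

How often such an estimate holds was counted on some computed cases of the class; for further cases it may hold less often.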